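`C/[C:4](C1OCCO1)=[S+:5]\[O-:7].OC[C:1]#[CH:2]>>C[C@:4]1(C2OCCO2)[S:5][O:7][CH:2]=[C:1]1CO`

`C/[C:4](C1OCCO1)=[S+:5]\[O-:7].FC(F)(F)[C:1]#[CH:2]>>C[C@@:4]1(C2OCCO2)[S:5][O:7][CH:2]=[C:1]1C(F)(F)F`

The two reactions shown share their class: either one, taken from left to right as drawn, is a 1,3-dipolar cycloaddition of a sulfine (a thiocarbonyl oxide) to an alkyne.

The one change between the two structures is the group on C1 of the alkyne: a hydroxymethyl group in the hydroxymethyl member, a trifluoromethyl group in the trifluoromethyl member. In each member the left-hand side holds two molecules. One is the sulfine, the same in both: C4 carries a methyl group and a dioxolane ring and is doubly bonded to S5, which bears a formal positive charge and is joined to O7, which bears a formal negative charge. The other is a terminal alkyne, with C1 triply bonded to C2 and a hydrogen on C2. The right-hand side of each member is one molecule, with a five-membered ring of C4, S5, O7, C2 and C1. Two bonds are new there: C4-C1 and O7-C2. No pair of atoms bonded on the left comes apart on the right. What is gone is one bond of the double bond C4-S5, which drops to a single bond, one of the three bonds of C1-C2, now a double bond, and the two formal charges. The changed group stands directly on C1 on each side, an atom whose bonds change: on the left it is on the inner carbon of the alkyne, on the right on a ring carbon that holds the new bond to C4 and the double bond to C2.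

A reaction energy is, for both members, the difference between the separate, relaxed molecules of the two sides, left-hand side subtracted from right-hand side; the four numbers rest on the structures optimised in the gas phase; only the medium changes; the reaction energies stay electronic and at B3LYP-D3(BJ)/def2-SVP; which member has the lower, that is the more negative, reaction energy is said only for differences above 1.0 kcal/mol. The reaction energies in the gas phase are -69.7 kcal/mol (the hydroxymethyl member) and -73.1 kcal/mol (the trifluoromethyl member); the difference comes to 3.4 kcal/mol, and the lower value belongs to the trifluoromethyl member. In a conductor-like polarizable continuum model of toluene the reaction energy of the hydroxymethyl member is -66.1 kcal/mol and that of the trifluoromethyl member -70.6 kcal/mol; the trifluoromethyl member's reaction energy is the lower of the two, by 4.5 kcal/mol. The difference, the trifluoromethyl member's reaction energy less the hydroxymethyl member's, is what a formal exchange would cost or give: the trifluoromethyl member's reaction forwards together with the hydroxymethyl member's backwards. As the medium changes, the hydroxymethyl member's reaction energy shifts by +3.6 kcal/mol, the trifluoromethyl member's by +2.5 kcal/mol; with its sign, the difference is -3.4 kcal/mol before and -4.5 kcal/mol after the change, 1.1 kcal/mol apart. Within the class (566 counted pairs from 461 reactions), a pair's difference changes by a median of 0.3 kcal/mol, against 2.5 kcal/mol for a reaction energy alone, both as sizes; in eight pairs out of ten the change is 0.5 kcal/mol or less; a lower member is named in the gas phase in 435 pairs; in the conductor-like model of toluene that member stays lower in 422, gives way in none, and the call is too close in 13; that count includes this pair. On a further pair from this class, the difference in the gas phase is kept as the estimate in the conductor-like model of toluene, with 0.5 kcal/mol either way covering eight cases out of ten; the lower member stays the lower in 422 of 435 pairs that can be ranked; for a single reaction energy the median shift is 2.5 kcal/mol, two times the difference's 0.3 kcal/mol or more; what is measured is the change of medium, not the error of the continuum model. Carried over unchanged, this pair's difference would be off by 1.1 kcal/mol, outside the 0.5 kcal/mol allowed; in the gas phase as in the conductor-like model of toluene, the lower reaction energy belongs to the trifluoromethyl member.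

How often such an estimate holds was counted on some computed cases of the class; for further cases it may hold less often.

A basis as small as def2-SVP describes oxidised sulfur poorly. With the geometries unchanged, a better level, ωB97M-V/def2-TZVP, gives gas-phase reaction energies of -55.9 kcal/mol for the hydroxymethyl member and -60.2 kcal/mol for the trifluoromethyl member.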